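We start with what is on the board. The diene `[CH2:9]=[CH:2][C:1](=[CH2:6])Br` has its two ends at C6 and C9, and it carries a bromine on the inner carbon C1. The dienophile is `[CH2:7]=[C:4](F)C(=O)OC` in the fluoro member and `[CH2:7]=[C:4](CO)C(=O)OC` in the hydroxymethyl member. Each has the ester group on C4, and C4 is doubly bonded to the methylene end C7. We draw the fluoro reaction as `Br[C:1]([CH:2]=[CH2:9])=[CH2:6].COC(=O)[C:4](F)=[CH2:7]>>COC(=O)[C@:4]1(F)[CH2:6][C:1](Br)=[CH:2][CH2:9][CH2:7]1`. Two bonds form, C9-C7 and C6-C4, so a six-membered ring closes. The bromine stays on C1, and C2-C1 rises to a double bond in the product, while C1-C6, C2-C9 and C4-C7 drop to single bonds. The one group that differs stands directly on C4, an atom that gains a bond.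

Let us hear a forecaster who saw these structures and no number. The forecaster reasoned that a small and electron-withdrawing fluoro group would keep the alkene reactive toward the diene. It reasoned that fluorine would also ease the change of C4 to a tetrahedral carbon. The forecaster thought the hydroxymethyl group would donate weakly and make the alkene less reactive. The forecaster judged that this group would also make the approach to C4 more difficult. The forecaster expected the fluoro member to have the lower barrier, and it guessed a size for the gap.

Energies are given in electronic energy at ωB97M-V/def2-TZVP//B3LYP-D3(BJ)/def2-SVP in the gas phase and a barrier is counted from the separated molecules, unless something else is named. On the direction, the blind forecast that the fluoro member would have the lower barrier does not hold: the barrier in electronic energy above the separated molecules at ωB97M-V/def2-TZVP//B3LYP-D3(BJ)/def2-SVP in the gas phase for the hydroxymethyl member, 17.9 kcal/mol, is lower than that for the fluoro member, 19.2 kcal/mol. The barrier in electronic energy above the separated molecules at ωB97M-V/def2-TZVP//B3LYP-D3(BJ)/def2-SVP in the gas phase of the hydroxymethyl member lies 1.3 kcal/mol below that of the fluoro member. For its size, the blind forecast of 2.5 kcal/mol for the gap by which the fluoro member would lie below the other, both barriers taken in electronic energy above the separated molecules at ωB97M-V/def2-TZVP//B3LYP-D3(BJ)/def2-SVP in the gas phase, came out 3.8 kcal/mol too large. A second pair of barriers goes on the board, and the barrier in electronic energy above the separated molecules at B3LYP-D3(BJ)/def2-SVP in the gas phase for the fluoro member, 12.7 kcal/mol, is higher than that for the hydroxymethyl member, 9.6 kcal/mol.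

Now we go to the transition state of each member. Bond orders are Wiberg bond orders in the IAO basis and charges are IAO charges, at B3LYP-D3(BJ)/def2-SVP. The transition state is early in both members. The group stands on C4. The bonds we ask about are C6-C4, at that carbon, and then C9-C7, at the other end of the alkene. The two members are about the same in the share of its change in bond order that C9-C7 has made, the share of its change in bond order that C6-C4 has made, the charge on C9 and the charge on C6, all at the transition state. At the transition state of the hydroxymethyl member, C9-C7 is further along than C6-C4.

We look next at where the step ends. The reaction energy in electronic energy between the separate, relaxed molecules of the two sides at ωB97M-V/def2-TZVP//B3LYP-D3(BJ)/def2-SVP in the gas phase for the fluoro member, -50.0 kcal/mol, is lower than that for the hydroxymethyl member, -48.9 kcal/mol.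

Then we come back to the two alkene carbons, beginning with C4, which bears the group. The charge on C4 at the transition state of the hydroxymethyl member, -0.07 e, is more negative than that at the transition state of the fluoro member, 0.24 e. Its neighbour across the alkene comes next, and the charge on C7 at the transition state of the hydroxymethyl member, -0.24 e, is more positive than that at the transition state of the fluoro member, -0.29 e.

Does the charge on C7 at the transition state go along with the barrier here?

In this pair the lower barrier in electronic energy above the separated molecules at ωB97M-V/def2-TZVP//B3LYP-D3(BJ)/def2-SVP in the gas phase goes with the less negative charge on C7 at the transition state.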